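`Clc1ccccc1[C:6]1=[C:4](Cl)[C@H:9]2CC[C@@H:5]1[C:1]2=[O:3]`

The reactant is a bridged bicyclic ketone. Three bridges join the ring-junction carbons C9 and C5, each of which bears one hydrogen: the carbonyl carbon C1 with its oxygen O3, the pair C4 and C6, and two methylene groups. Next to C9 stands C4, which carries a chlorine atom; next to C5 stands C6, which carries an ortho-chlorophenyl group. C4 and C6 share the one double bond of the ring system. The carbonyl group holds the only oxygen in the reactant, and both bonds that break meet at its carbon.

The reaction as drawn is `Clc1ccccc1[C:6]1=[C:4](Cl)[C@H:9]2CC[C@@H:5]1[C:1]2=[O:3]>>[O+:3]#[C-:1].Clc1ccccc1[C:6]1=[CH:5]CC[CH:9]=[C:4]1Cl`. The step drawn here, read from left to right, is a cheletropic loss of carbon monoxide from a cyclic ketone to a diene.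

The drawing takes C1 and O3 out of the ring system as carbon monoxide. C9-C1 and C5-C1 break. C9-C4 and C6-C5 rise to a double bond, C1-O3 rises to a triple bond, and C4-C6 drops to a single bond. The chlorine stays on C4 and the ortho-chlorophenyl group stays on C6. The other product is a single six-membered ring holding two double bonds.

What the structures leave open is what the path costs and where along it the transition state comes. Energies are given in electronic energy at B3LYP-D3(BJ)/def2-SVP in the gas phase and a barrier is counted from the minimum at the reactant end of the path, unless something else is named. Bond orders are Wiberg bond orders in the IAO basis.

The two bonds to C1 are the place to look along the path. At 25% of the stretch of the path in which the bonds change, the electronic energy at B3LYP-D3(BJ)/def2-SVP in the gas phase is 24.8 kcal/mol above the minimum at the reactant end of the path, with C9-C1 at 1.88 Å (bond order 0.67), C5-C1 at 1.79 Å (0.74).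

Where does the transition state lie? The transition state comes at 49% of the stretch of the path in which the bonds change.

How high does the transition state stand? The calculation puts the climb at a barrier of 35.1 kcal/mol in electronic energy above the minimum at the reactant end of the path at B3LYP-D3(BJ)/def2-SVP in the gas phase. Beside it stands a barrier of 38.0 kcal/mol in electronic energy above the minimum at the reactant end of the path at ωB97M-V/def2-TZVP//B3LYP-D3(BJ)/def2-SVP in the gas phase.

How far have the bond changes come at that point? Judged by how far the bond changes have come at the transition state, 57% on average (under 40% early, over 60% late), the transition state is central; the per cent of the stretch says where it lies on the way, which is another measure. The path runs in one stage.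

Now the atoms to watch are again C9, C5 and C1. At 100% of the stretch of the path in which the bonds change, the electronic energy at B3LYP-D3(BJ)/def2-SVP in the gas phase is 19.0 kcal/mol above the minimum at the reactant end of the path, with C9-C1 at 2.67 Å (bond order 0.05), C5-C1 at 2.63 Å (0.05).

The point at 100% of that stretch is not the path's end: its energy stands 9.7 kcal/mol above the minimum at the product end of the path. The step has a reaction energy that comes to 9.3 kcal/mol in electronic energy between the minima at the two ends of the path at B3LYP-D3(BJ)/def2-SVP in the gas phase.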